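`CC(=O)[C:2]#[N+:9][O-:8].CO[C@@H](C)[CH:6]=[O:7]`

The ring of five reacting atoms at the saddle point runs C2, N9, O8, C6, O7, and all of them carry their labels in the reaction as drawn: `CC(=O)[C:2]#[N+:9][O-:8].CO[C@@H](C)[CH:6]=[O:7]>>CO[C@@H](C)[C@H:6]1[O:8][N:9]=[C:2](C(C)=O)[O:7]1`. As drawn, from left to right, this step is a 1,3-dipolar cycloaddition of a nitrile oxide to a carbonyl group.

Take the two molecules one at a time. The nitrile oxide is `CC(=O)[C:2]#[N+:9][O-:8]`. C2 carries an acetyl group and is triple-bonded to N9. N9 carries the formal plus charge, and O8, bonded to N9, carries the formal minus charge. The acetyl group is attached to C2 through its carbonyl carbon, and its own carbon-oxygen double bond stays as drawn on both sides of the arrow.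

The carbonyl partner is the aldehyde `CO[C@@H](C)[CH:6]=[O:7]`. C6 is the aldehyde carbon: it is double-bonded to O7 and bears one hydrogen and the neighbouring stereocentre. That neighbouring carbon carries a methoxy group, a methyl group and a hydrogen, and none of its bonds is among those that change.

Two bonds form: C2-O7 joins the nitrile oxide carbon to the aldehyde oxygen, and O8-C6 joins the oxide oxygen to the aldehyde carbon. O7-C6 drops to a single bond. C2-N9 is drawn triple in the nitrile oxide and double in the product.

The product is `CO[C@@H](C)[C@H:6]1[O:8][N:9]=[C:2](C(C)=O)[O:7]1`. New in it is a ring of C2, O7, C6, O8 and N9, drawn with no formal charges. C6 now bears O7, O8, its hydrogen and the methoxy-bearing side chain, and it is drawn as a new stereocentre. C2 bears O7, the acetyl group and the double bond to N9.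

B3LYP-D3(BJ)/def2-SVP for energies, geometries and harmonic frequencies alike, ideal gases at 298.15 K and 1 atm each; in this class two molecules meet at the saddle point, and barriers count from the separated molecules. The Gibbs free energy of activation is the electronic barrier plus the changes in zero-point energy and thermal enthalpy, plus the entropy term, which is minus the temperature times the change in entropy. The barrier goes from 7.9 kcal/mol in electronic energy to 22.0 kcal/mol in free energy: by +14.1 kcal/mol. The entropy term alone comes to +13.7 kcal/mol: at the saddle point two molecules move as one unit, and free motion has turned into vibration. Four in five of 47 counted reactions of the class show a correction from +12.7 kcal/mol to +14.8 kcal/mol, median +13.7 kcal/mol; here it lies inside that range. Adding 13.7 kcal/mol to the electronic barrier of each of these reactions gave the one in free energy to within 1.1 kcal/mol in at least four cases in five: the margin to keep. This reaction's own sum, 21.6 kcal/mol, misses the computed 22.0 kcal/mol by 0.4 kcal/mol: inside the margin.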